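On the left of `C/[N:6]=[C:2](\C)[O:1][c:3]1cccc(-c2ccco2)c1>>C[N:6]([C:2](C)=[O:1])[c:3]1cccc(-c2ccco2)c1` a methyl group sits on N6 and another methyl group on C2, and C2 also carries O1, which ties it to the benzene ring at C3. The step drawn here, read from left to right, is a Chapman rearrangement. The starting molecule, `C/[N:6]=[C:2](\C)[O:1][c:3]1cccc(-c2ccco2)c1`, is an aryl imidate, neutral as drawn: C2 is double-bonded to N6 and single-bonded to O1, and N6 has the methyl group as its only substituent besides C2. C3 is a ring carbon with O1 as its substituent, and both ring carbons next to it bear hydrogen. The benzene ring has one other substituent, a furan ring, standing meta to C3: one ring carbon lies between C3 and the carbon that bears the furan. The furan is joined through the carbon next to its own ring oxygen, and it takes no part in the bond changes as drawn. The methyl groups on C2 and N6 also stay where they are. In the step the aryl group passes from O1 to N6. C3-N6 forms and C3-O1 breaks, so the ring carbon C3 trades its oxygen for a nitrogen. O1-C2 rises to a double bond, and C2-N6 drops to a single bond. The product, `C[C:2](=[O:1])[N:6](C)[c:3]1cccc(-c2ccco2)c1`, is a tertiary amide: O1 is now a carbonyl oxygen on C2, and N6 bears three carbon groups, the methyl group, the carbonyl carbon C2 and the aryl ring through C3. Both barriers are electronic energies in the gas phase, counted from the reactant at its lowest located minimum, on geometries from B3LYP-D3(BJ)/def2-SVP. From B3LYP/def2-SVP to B3LYP-D3(BJ)/def2-SVP this step's barrier goes from 40.5 kcal/mol to 40.5 kcal/mol: by 0.0 kcal/mol. For that change the class's median is -0.3 kcal/mol over 117 steps computed alike; eight of ten lie between -1.6 kcal/mol and +0.2 kcal/mol; this step lies inside that span. Between B3LYP/def2-SVP and B3LYP-D3(BJ)/def2-SVP the class's median move is small, -0.3 kcal/mol: on a next step of this class computed alike it is the allowance that counts: 1.3 kcal/mol around the barrier at B3LYP/def2-SVP with the median added, as in eight of ten or more of these steps. For this step too the sum came within the allowance: 40.2 kcal/mol, 0.3 kcal/mol from its barrier at B3LYP-D3(BJ)/def2-SVP; with nothing added the two barriers lie 0.0 kcal/mol apart; this step is one of the 117 steps counted.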